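The molecule is an open chain, an allyl vinyl ether: a butenyl group with a terminal methyl sits on one side of the ether oxygen, and an enol ether double bond that carries a cyanomethyl group sits on the other.

`C/[CH:6]=[CH:2]/[CH2:9][O:7]/[CH:5]=[CH:8]\CC#N>>C[C@H:6]([CH:2]=[CH2:9])[C@H:8](CC#N)[CH:5]=[O:7]`

In the drawing one bond forms, C8-C6, and one bond breaks, O7-C9, and the product is an aldehyde with a vinyl group.

The IAO charges on the labelled atoms, at B3LYP-D3(BJ)/def2-SVP, in e, each at the reactant end of the path, at the transition state and at the product end: C8 -0.21, -0.20, -0.14; C5 0.07, 0.16, 0.26; O7 -0.33, -0.45, -0.37; C9 -0.03, -0.14, -0.29; C2 -0.18, -0.17, -0.13; C6 -0.11, -0.03, -0.09.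

O7 is the ether oxygen of the chain and C9 is the methylene carbon bonded to it, the two ends of the bond that breaks. In the calculation, on the way to the transition state O7 and C9 have become more negative by 0.12 e and 0.11 e: the two largest such shifts among the labelled atoms.

About half of the shift in charge on the labelled atoms is done by the transition state.

Again reactant end, transition state, product end of the path: the Wiberg orders (IAO basis, at B3LYP-D3(BJ)/def2-SVP) of the bonds that change: C8-C6 0.00, 0.24, 0.96; O7-C9 0.94, 0.30, 0.00; C5-O7 1.07, 1.45, 1.93; C9-C2 1.02, 1.47, 1.97; C8-C5 1.83, 1.48, 0.98; C2-C6 1.91, 1.49, 1.01.

C8 is the alkene carbon of the enol ether that bears the cyanomethyl group, and C6 is the alkene carbon of the butenyl group that bears the methyl group. The reacting atoms form a ring of six atoms at the transition state, a boat, and among the bonds that form or break the one furthest along at the transition state is O7-C9, which breaks, at 68% of its change in bond order; the one least far along is C8-C6, which forms, at 25%.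

The synchronicity at the transition state is 0.54: it is counted only over the bonds that form or break (C8-C6 and O7-C9), not over those that only change their order, and 1 would mean that all of them have gone through the same share of their change in bond order.

At O7 the ether bond to the methylene carbon meets the bond to the enol ether carbon, and at C9 the same ether bond meets the bond into the butenyl group.

Reactant end of the path, transition state, product end: in that order, the sum of the Wiberg orders of the changing bonds that end at one atom: O7 (O7-C9 and C5-O7): 2.01, 1.75, 1.93, the transition state's the lowest of the three; C9 (O7-C9 and C9-C2): 1.96, 1.77, 1.97, the transition state's the lowest of the three.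

For the passage of the ether through this six-membered boat to the aldehyde, the computed cost is a 36.2 kcal/mol barrier in electronic energy above the reactant at its lowest located minimum at ωB97M-V/def2-TZVP//B3LYP-D3(BJ)/def2-SVP in the gas phase.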